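Let us take this one slowly, and here is the step on the board: `CCC(=O)/[CH:1]=[CH:9]/[CH2:8][S:2][C:7]#[N:6]>>CCC(=O)[C@@H:1]([CH:9]=[CH2:8])[N:6]=[C:7]=[S:2]`.

The forecaster thought straight away of one ring of six atoms, in which S2-C8 should loosen as N6-C1 begins to form. Now read the drawing with me. What do you see in the reactant? C1 carries the ketone group and stands in a double bond to C9, C8 is a methylene carbon bonded to S2, and S2 is bonded to C7, which is triply bonded to N6. What do you see in the product? N6 sits on C1, C9 and C8 share the terminal double bond, and C7 stands between N6 and S2 with a double bond to each. So which bonds must change? N6-C1 forms and S2-C8 breaks, while C8-C9 rises to a double bond, C9-C1 drops to a single bond and C7-S2 rises to a double bond. Count round the chain, C1, C9, C8, S2, C7, N6, and you have the six atoms of the ring.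

As drawn, from left to right, this step is a [3,3]-sigmatropic rearrangement of an allylic cyanate or thiocyanate to an isocyanate or isothiocyanate.

Now put yourself where the forecaster stood, with nothing but these structures. The forecaster reasoned that no large separation of charge would be needed. The forecaster mistakenly argued that the ketone group on C1 would make that carbon more electrophilic, which should help the nitrogen approach; in fact the ketone makes the far carbon, C9, the electrophilic end of the alkene. It also expected the same group to ease the cleavage of S2-C8 through conjugation with the allylic cation character developing on the carbon chain, another mistaken premise, since a ketone is an acceptor and destabilises such a cation. The forecaster inferred a single figure for the barrier from these supposed effects. What about the distances? The forecaster reasoned that S2-C8 should be the long one because of the large sulfur atom and a weak bond. It expected N6-C1 to be shorter between its smaller atoms. And the overall look? The forecaster judged that making and breaking would be about equally advanced in a mildly exothermic step, so it concluded that the transition state should be central.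

Now we open the calculation, and we begin with the geometry. Take the new bond: the path ends with N6-C1 measuring 1.43 Å at the product end of the path, and the saddle point has N6-C1 measuring 2.11 Å at the transition state. The forecast of 2.20 Å for N6-C1 was 0.09 Å too long, which counts as a hit.

For the bond that goes, you start from S2-C8 measuring 1.87 Å at the reactant end of the path and reach S2-C8 measuring 2.70 Å at the transition state. The forecast of 2.42 Å for S2-C8 was 0.28 Å too short.

How far has each bond travelled by that point? The charges are IAO charges and the bond orders are of Wiberg's kind, in the IAO basis, at B3LYP-D3(BJ)/def2-SVP. N6-C1 stands at 32% of its change in bond order at the transition state, and S2-C8 stands at 72% of its change in bond order. So making and breaking, which the forecaster expected to be about equally advanced, are further apart than forecast. On average the two forming and breaking bonds stand at 52% of their change in bond order, and the blind forecast that the transition state would be central holds: the transition state is central. S2-C8 is further along than N6-C1 at the transition state, and along the path S2-C8 changes before N6-C1. The path has a single stage.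

What do the bonds of the ring look like at the saddle point? The two reacting bonds show an N6-C1 bond order of 0.32 at the transition state and an S2-C8 bond order of 0.26. Around C7 you read a C7-S2 bond order of 1.57 and an N6-C7 bond order of 2.34. Along the carbon chain you read a C8-C9 bond order of 1.59 and a C9-C1 bond order of 1.36.

And the charges? Sulfur shows 0.24 e on S2 at the reactant end of the path and 0.02 e on S2 at the transition state. Nitrogen shows -0.23 e on N6 at the reactant end of the path and -0.31 e on N6 at the transition state. At the two carbon ends of the chain you find -0.18 e on C1 at the reactant end of the path and -0.05 e on C1 at the transition state, then -0.30 e on C8 at the reactant end of the path and -0.21 e on C8 at the transition state.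

That leaves the energies, so how high is the climb? The setting, unless another is named: electronic energy with zero-point energy, ωB97M-V/def2-TZVP//B3LYP-D3(BJ)/def2-SVP, the gas phase, with a barrier measured from the reactant at its lowest located minimum. Where do the two ends of the step lie? Here the calculation has a reaction energy of -1.0 kcal/mol in electronic energy with zero-point energy between the reactant and the product, each at its lowest located minimum at ωB97M-V/def2-TZVP//B3LYP-D3(BJ)/def2-SVP in the gas phase.

What happens to the climb in a continuum? Take two cases. Going from the gas phase to a conductor-like polarizable continuum model of acetonitrile at B3LYP-D3(BJ)/def2-SVP, in electronic energy, raises the barrier, counted from the reactant at its lowest located minimum, by 2.1 kcal/mol. Going from the gas phase to a conductor-like polarizable continuum model of toluene at B3LYP-D3(BJ)/def2-SVP, in electronic energy, raises the barrier, counted from the reactant at its lowest located minimum, by 1.2 kcal/mol.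

And the barrier itself, on the structures you have just walked through? One set of structures, the saddle point and the minima on both sides as optimised at B3LYP-D3(BJ)/def2-SVP, gives a barrier in electronic energy with zero-point energy above the reactant at its lowest located minimum in the gas phase of 17.9 kcal/mol at B3LYP-D3(BJ)/def2-SVP, 20.0 kcal/mol at B3LYP/6-31G(d), 19.6 kcal/mol at B3LYP-D3(BJ)/def2-TZVP, 25.5 kcal/mol at M06-2X/6-311+G(d,p) and 27.2 kcal/mol at ωB97M-V/def2-TZVP. The blind forecast of 26.0 kcal/mol for the barrier in electronic energy with zero-point energy above the reactant at its lowest located minimum at ωB97M-V/def2-TZVP//B3LYP-D3(BJ)/def2-SVP in the gas phase was 1.2 kcal/mol too low, which counts as a hit.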